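The two reactants are the vinyl-substituted ketene `C=C[CH:4]=[C:7]=O` and the methyl-substituted cyclopropene `C[C:3]1=[CH:5]C1`. In the first, C4 bears a hydrogen and the vinyl group and is doubly bonded to C7, the carbon that also carries the oxygen. In the second, C3 bears the methyl group and C5 a hydrogen, and both are joined to the ring's methylene carbon. The product `C=C[C@H:4]1[C:7](=O)[C@H:5]2C[C@@:3]12C` has a new bond C4-C3 and a new bond C7-C5. C4-C7 drops to a single bond, and C5-C3 drops to a single bond. The drawn product is thus a four-membered ketone ring that shares one edge with the three-membered ring, with the vinyl group kept on C4 and the methyl group on C3.

From the structures alone, the forecaster reasoned that ketene additions to plain alkenes are moderate processes. It thought that the double bond of the cyclopropene was weak and, mistakenly, that it was already pyramidalised (it is strained but planar), so that reaching the saddle point should cost little distortion. The methyl group was expected to add to the alkene's nucleophilic character, and the barrier should therefore lie below that of an ordinary alkene. For the energy of reaction, the forecaster argued that two sigma bonds replace two pi bonds, one of them weak, so that a large release should result. It thought that the bicyclic skeleton and the lost conjugation of the vinyl group would temper that release.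

A convention is needed for what comes next: the level is ωB97M-V/def2-TZVP//B3LYP-D3(BJ)/def2-SVP in the gas phase and the energies are given in electronic energy, unless something else is named; a barrier is counted from the separated molecules. For this saddle point the calculation gives a barrier in electronic energy above the separated molecules at ωB97M-V/def2-TZVP//B3LYP-D3(BJ)/def2-SVP in the gas phase that comes to 13.6 kcal/mol. On the height of the climb, the blind forecast of 14.0 kcal/mol for the barrier in electronic energy above the separated molecules at ωB97M-V/def2-TZVP//B3LYP-D3(BJ)/def2-SVP in the gas phase lies 0.4 kcal/mol over the calculated value and counts as a hit. Between the two sides the computed result is a -50.0 kcal/mol reaction energy in electronic energy between the separate, relaxed molecules of the two sides at ωB97M-V/def2-TZVP//B3LYP-D3(BJ)/def2-SVP in the gas phase. The blind forecast of -40.0 kcal/mol for the reaction energy in electronic energy between the separate, relaxed molecules of the two sides at ωB97M-V/def2-TZVP//B3LYP-D3(BJ)/def2-SVP in the gas phase lies 10.0 kcal/mol over the calculated value.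

The same saddle point can also be referred to another starting point, which yields a barrier in electronic energy above the complex of the two partners at ωB97M-V/def2-TZVP//B3LYP-D3(BJ)/def2-SVP in the gas phase that comes to 16.6 kcal/mol.

With the geometries kept fixed and the level varied, the barrier in electronic energy above the separated molecules in the gas phase, always with the saddle point and the minima on both sides as optimised at B3LYP-D3(BJ)/def2-SVP, comes to 7.6 kcal/mol at B3LYP-D3(BJ)/def2-SVP, 9.9 kcal/mol at B3LYP-D3(BJ)/def2-TZVP, 12.2 kcal/mol at ωB97X-D/6-311+G(d,p), 13.4 kcal/mol at ωB97X-D/def2-TZVP and 13.6 kcal/mol at ωB97M-V/def2-TZVP. Against the geometry's own level, in electronic energy in the gas phase, the change from B3LYP-D3(BJ)/def2-SVP to B3LYP-D3(BJ)/def2-TZVP//B3LYP-D3(BJ)/def2-SVP raises the barrier, counted from the separated molecules, by 2.3 kcal/mol. With another functional, in electronic energy in the gas phase, the change from B3LYP-D3(BJ)/def2-SVP to ωB97X-D/def2-TZVP//B3LYP-D3(BJ)/def2-SVP raises the barrier, counted from the separated molecules, by 5.8 kcal/mol.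

The medium is the remaining variable. For the continuum treatment of acetonitrile, going from the gas phase to the SMD (solvation model based on density) continuum model of acetonitrile at B3LYP-D3(BJ)/def2-SVP, in electronic energy, lowers the barrier, counted from the separated molecules, by 3.3 kcal/mol. For toluene, going from the gas phase to the SMD (solvation model based on density) continuum model of toluene at B3LYP-D3(BJ)/def2-SVP, in electronic energy, lowers the barrier, counted from the separated molecules, by 1.2 kcal/mol.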